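One bond has to be made and one has to be broken in `C[B:6](C)[C@@H:2]1[CH:5]=[CH:9][CH:3]=[C:7]1C(F)F>>C[B:6](C)[C@H:5]1[CH:2]=[C:7](C(F)F)[CH:3]=[CH:9]1`: B6-C5 forms and B6-C2 breaks. Where do you find these atoms? Read the left side. The ring has five carbon atoms, in the order C2, C5, C9, C3, C7. C2 carries the boron with its two methyl groups, and C7 carries the difluoromethyl group. Boron starts on C2 and ends on C5, its neighbour in the ring.

What happens to the double bonds? On the left they are drawn at C5-C9 and C3-C7; on the right you find them at C2-C7 and C9-C3. So C2-C7 rises to a double bond, and so does C9-C3, while C5-C9 drops to a single bond and C3-C7 drops to a single bond. The difluoromethyl group stays on C7 on both sides.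

As drawn, from left to right, this step is a [1,5]-sigmatropic shift of a boryl group around a cyclopentadiene ring.

Now to the energies. The saddle point and the minima on both sides come from an optimisation at B3LYP-D3(BJ)/def2-SVP, and each other level you meet here is a single point on those geometries. Two questions are open for you. How high is the barrier for this passage of boron from C2 to C5? And how far does that number differ from one level to another?

Barriers are counted from the reactant at its lowest located minimum; unless something else is named they are given in electronic energy, in the gas phase, at B3LYP-D3(BJ)/def2-SVP.

Take the shifts one level at a time. Set against B3LYP-D3(BJ)/def2-SVP, PBE0-D3(BJ)/def2-SVP//B3LYP-D3(BJ)/def2-SVP lowers the barrier, counted from the reactant at its lowest located minimum, by 3.3 kcal/mol, both in electronic energy in the gas phase. And the remaining level? Set against B3LYP-D3(BJ)/def2-SVP, ωB97X-D/def2-TZVP//B3LYP-D3(BJ)/def2-SVP moves the barrier, counted from the reactant at its lowest located minimum, by 0.7 kcal/mol, which counts as about the same, both in electronic energy in the gas phase.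

What, then, are the barriers themselves? On the geometries optimised at B3LYP-D3(BJ)/def2-SVP, the saddle point's and those of the minima on both sides, the barrier in electronic energy above the reactant at its lowest located minimum in the gas phase comes to 7.1 kcal/mol at B3LYP-D3(BJ)/def2-SVP, 3.8 kcal/mol at PBE0-D3(BJ)/def2-SVP and 6.4 kcal/mol at ωB97X-D/def2-TZVP.

What about the two ends of the step, with the saddle point left aside? For the separate molecules, the calculation gives a reaction energy in electronic energy between the separate, relaxed molecules of the two sides at B3LYP-D3(BJ)/def2-SVP in the gas phase that comes to 3.0 kcal/mol. Beside it stands a reaction energy in electronic energy between the separate, relaxed molecules of the two sides at PBE0-D3(BJ)/def2-SVP//B3LYP-D3(BJ)/def2-SVP in the gas phase that comes to 2.1 kcal/mol. The third value is a reaction energy in electronic energy between the separate, relaxed molecules of the two sides at ωB97X-D/def2-TZVP//B3LYP-D3(BJ)/def2-SVP in the gas phase that comes to 2.3 kcal/mol.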